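`Fc1cccc([N:8]=[N+:9]=[N-:7])c1.C[C:2](C)=[CH2:4]`

Good morning, and look first at the ring of five atoms in which the bonds change: at the transition state the reacting atoms are N8, N9 and N7 of the azide `Fc1cccc([N:8]=[N+:9]=[N-:7])c1`, with C2 and C4 of the alkene `C[C:2](C)=[CH2:4]`. What do you see at the ends of each partner? In the azide, N8 carries the fluorophenyl ring, N9 is the central nitrogen, and N7 is the terminal nitrogen with no substituent. In the alkene, C2 carries two methyl groups and C4 is the methylene end.

Now, how many ways can you close that ring? Two, and you can work that out with a pencil. Each nitrogen end takes one carbon, and two bonds form on either path. On the substituted carbon at substituted nitrogen path, N8-C2 and N7-C4 form, and you arrive at `C[C:2]1(C)[CH2:4][N:7]=[N:9][N:8]1c1cccc(F)c1`. On the substituted carbon at terminal nitrogen path, N8-C4 and N7-C2 form, and you arrive at `C[C:2]1(C)[CH2:4][N:8](c2cccc(F)c2)[N:9]=[N:7]1`. Both products are rings of five atoms, three nitrogens and two carbons. In both, C2-C4 drops to a single bond, and N8-N9 drops to a single bond as well. The two products differ in one thing you can read straight off the drawing: the nitrogen with the fluorophenyl ring is bonded to the carbon with the methyl groups in one, and to the methylene carbon in the other.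

A word on measure: the bond orders are of Wiberg's kind, in the IAO basis, at B3LYP-D3(BJ)/def2-SVP. Here is what stays open. How long are the new bonds at each transition state? How far has each one come? How high is each barrier, and which path has the lower one?

Take the path that joins N8 to C2. The optimised structure has 2.26 Å for N8-C2 and 2.06 Å for N7-C4 at the transition state of the substituted carbon at substituted nitrogen path. And the bond orders? N8-C2 has made 28% of its change in bond order, and N7-C4 has made 41% of its change in bond order.

Now turn to the rival, where N8 meets the methylene end C4 and N7 meets C2. What does you find at its saddle point? The calculation finds 2.18 Å for N8-C4 and 2.15 Å for N7-C2 at the transition state of the substituted carbon at terminal nitrogen path. How far have these two bonds come? N8-C4 has made 32% of its change in bond order, and N7-C2 has made 35% of its change in bond order.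

Now for the heights. Barriers are counted from the separated molecules; unless something else is named they are given in electronic energy, in the gas phase, at ωB97M-V/def2-TZVP//B3LYP-D3(BJ)/def2-SVP. Set the two barriers side by side: from the substituted carbon at terminal nitrogen path to the substituted carbon at substituted nitrogen path the barrier in electronic energy above the separated molecules at ωB97M-V/def2-TZVP//B3LYP-D3(BJ)/def2-SVP in the gas phase goes down by 1.5 kcal/mol, from 21.3 kcal/mol to 19.8 kcal/mol. Which path comes out ahead? The substituted carbon at substituted nitrogen path is favoured over the substituted carbon at terminal nitrogen path, of the paths computed.

Where on the way to the products do the two saddle points stand? The transition state is early in both paths.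

And what about the two rings at the end of the road? The reaction energy in electronic energy between the separate, relaxed molecules of the two sides at ωB97M-V/def2-TZVP//B3LYP-D3(BJ)/def2-SVP in the gas phase on the substituted carbon at terminal nitrogen path, -32.2 kcal/mol, is lower than that on the substituted carbon at substituted nitrogen path, -28.6 kcal/mol.

You can also put a second pair of barriers next to the pair you have seen: the barrier in electronic energy above the separated molecules at B3LYP-D3(BJ)/def2-SVP in the gas phase on the substituted carbon at terminal nitrogen path, 14.8 kcal/mol, is higher than that on the substituted carbon at substituted nitrogen path, 13.1 kcal/mol.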